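Five atoms make up the ring at the saddle point of the step `C[Si](C)(C)[N:4]=[N+:1]=[N-:6].C[C:9]#[C:5]C(F)F>>C[Si](C)(C)[n:4]1[n:1][n:6][c:5](C(F)F)[c:9]1C`: N4, N1 and N6 of the azide chain, and C9 and C5 of the triple bond.

The step drawn here, read from left to right, is a 1,3-dipolar cycloaddition of an azide to an alkyne.

Read the drawing from the left. The azide carries a trimethylsilyl group on N4, and its chain runs on through N1 to N6, the end nitrogen. The alkyne carries a methyl group on C9 and a difluoromethyl group on C5. Two new bonds close the ring: N4-C9 and N6-C5. In the product the silyl group stays on N4, the methyl-bearing C9 stands next to it, and the difluoromethyl-bearing C5 is bonded to N6. Nothing leaves; every atom of both partners ends up in the one product molecule.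

As a synthetic chemist I want a figure for what it costs to close this ring, and any such figure belongs to a level. The saddle point and the minima on both sides were optimised at B3LYP-D3(BJ)/def2-SVP. The energies at PBE0-D3(BJ)/def2-TZVP and ωB97X-D/def2-TZVP are single points on those structures. How high is the barrier at each of these levels? How far apart do the numbers lie? And how much energy does the closed ring release?

Unless the sentence names something else, read every energy as electronic energy at B3LYP-D3(BJ)/def2-SVP in the gas phase and every barrier as measured from the complex of the two partners.

Start with the shift, counted from the level of the geometry. Set against B3LYP-D3(BJ)/def2-SVP, ωB97X-D/def2-TZVP//B3LYP-D3(BJ)/def2-SVP raises the barrier, counted from the complex of the two partners, by 3.5 kcal/mol; both barriers are in electronic energy in the gas phase.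

Now the barriers themselves, in the order of the levels named above. One set of structures, the saddle point and the minima on both sides as optimised at B3LYP-D3(BJ)/def2-SVP, gives a barrier in electronic energy above the complex of the two partners in the gas phase of 25.7 kcal/mol at B3LYP-D3(BJ)/def2-SVP, 24.7 kcal/mol at PBE0-D3(BJ)/def2-TZVP and 29.2 kcal/mol at ωB97X-D/def2-TZVP.

Now the reaction energies, in the same order of levels. The calculation gives a -60.0 kcal/mol reaction energy at B3LYP-D3(BJ)/def2-SVP in the gas phase, in electronic energy, between the minima at the two ends of the path. Next comes a -65.6 kcal/mol reaction energy at PBE0-D3(BJ)/def2-TZVP//B3LYP-D3(BJ)/def2-SVP in the gas phase, in electronic energy, between the minima at the two ends of the path. Last stands a -62.8 kcal/mol reaction energy at ωB97X-D/def2-TZVP//B3LYP-D3(BJ)/def2-SVP in the gas phase, in electronic energy, between the minima at the two ends of the path.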